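Trust only what the drawing shows, and start there. The step to examine is `COC[C-:10]([N+:2](C)=[CH2:1])[CH:5]=[C:9](C)[CH3:7]>>COC/[C:10]([N:2](C)[CH3:1])=[CH:5]/[C:9](C)=[CH2:7]`. As drawn, from left to right, this step is a [1,6] shift of hydrogen from a methyl group, cis to the dipole on the far carbon of the vinyl group, to the methylene end of a vinyl azomethine ylide, giving an N-methyl-1-aminodiene.

Take the reactant end of the path. C10 carries the formal negative charge and N2 the formal positive charge, and the two atoms are bonded to each other. N2 also bears a methyl group and is doubly bonded to C1, the methylene end. C10 bears a methoxymethyl group and is singly bonded to C5. C5 is doubly bonded to C9. C9 bears two methyl groups, and C7 is the carbon of one of them. H7 sits on C7. Nothing in this drawing joins H7 to C1.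

Now compare the two sides atom by atom. H7-C7 breaks. H7-C1 forms. The heavy atoms keep their connections, and H7 alone changes its partner. The chain between its two carbons runs through C9, C5, C10 and N2. Count the hydrogens: C7 goes from three to two, and C1 goes from two to three. N2-C1 drops to a single bond, which makes C1 a methyl group on N2. C9-C5 drops to a single bond. C7-C9 rises to a double bond. C5-C10 rises to a double bond. The formal charges are gone on the product side, and a diene runs from C7 to C10.

Numbers need two conventions, and each is stated once. The setting, unless another is named: electronic energy, B3LYP-D3(BJ)/def2-SVP, the gas phase, with a barrier measured from the minimum at the reactant end of the path. Throughout, the bond orders are of Wiberg's kind, in the IAO basis.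

Where, then, does the transition state lie? The transition state comes at 44% of the stretch of the path in which the bonds change.

How do H7-C1 and H7-C7 stand at that place? Once 44% of the stretch of the path in which the bonds change lies behind, the electronic energy at B3LYP-D3(BJ)/def2-SVP in the gas phase has come to 4.3 kcal/mol above the minimum at the reactant end of the path; H7-C1 measures 1.50 Å (bond order 0.36), H7-C7 measures 1.29 Å (0.57).

How high is the barrier, and what does a second level of theory make of it? The calculation gives a barrier that comes to 4.3 kcal/mol in electronic energy above the minimum at the reactant end of the path at B3LYP-D3(BJ)/def2-SVP in the gas phase. Beside it stands a barrier that comes to 7.2 kcal/mol in electronic energy above the minimum at the reactant end of the path at ωB97M-V/def2-TZVP//B3LYP-D3(BJ)/def2-SVP in the gas phase.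

Is this transition state early or late in its bonds? At the transition state the two forming and breaking bonds stand, on average, at 37% of their change in bond order; under 40% counts as early and over 60% as late, so it is early; the per cent of the stretch measures something else, the place on the way. The path has a single stage.

Back to C7 and C1: how much of H7-C7 is left near the close of the stretch, and what has become of H7-C1? Once 95% of the stretch of the path in which the bonds change lies behind, the electronic energy at B3LYP-D3(BJ)/def2-SVP in the gas phase has come to 14.1 kcal/mol below the minimum at the reactant end of the path; H7-C1 measures 1.11 Å (bond order 0.88), H7-C7 measures 1.93 Å (0.06).

From the point at 95% of that stretch the energy has 6.7 kcal/mol yet to fall to the minimum at the product end of the path. The step has a reaction energy that comes to -20.8 kcal/mol in electronic energy between the minima at the two ends of the path at B3LYP-D3(BJ)/def2-SVP in the gas phase.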